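I read the drawing first. The reaction is `CS(=O)(=O)/[CH:3]=[CH:2]/[CH:6]=[CH2:1].CC(=O)OC[CH:8]=[O:5]>>CC(=O)OC[C@H:8]1[C@H:3](S(C)(=O)=O)[CH:2]=[CH:6][CH2:1][O:5]1`. The methylsulfonyl group sits directly on C3, and C3 is an atom that gains a bond. C2, next to it, carries hydrogen. On the aldehyde, C8 bears the acetoxymethyl arm and O5 is the carbonyl oxygen. The other member runs the same reaction with `[CH2:3]=[CH:2][CH:6]=[CH2:1]`, and C3 carries hydrogen in place of the group. That is the one change.

Now I commit to the bonds. Two bonds form: C3-C8 and C1-O5. The product ring, as drawn, has six atoms: O5, C1, C6, C2, C3 and C8. C8-O5 drops to a single bond. C2-C6 rises to a double bond, while C1-C6 and C2-C3 drop to single bonds. Both members take the exo path.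

What would a forecaster make of the group? The aldehyde carbonyl was thought to need a diene rich enough to feed C8. The forecaster reasoned that the sulfonyl group would pull density out of the diene. It reasoned that this would weaken the interaction behind the bond to C8. It expected two electron-poor partners to be a mismatch that should raise the barrier. The forecaster concluded that the hydrogen member would have the lower barrier, and it guessed a size for the gap.

Here the level is ωB97M-V/def2-TZVP//B3LYP-D3(BJ)/def2-SVP in the gas phase, energies are told in electronic energy and a barrier is measured from the separated molecules, save where something else is named. The blind forecast that the hydrogen member would have the lower barrier does not hold: the barrier in electronic energy above the separated molecules at ωB97M-V/def2-TZVP//B3LYP-D3(BJ)/def2-SVP in the gas phase for the methylsulfonyl member, 21.7 kcal/mol, is lower than that for the hydrogen member, 25.9 kcal/mol. As for the size of the gap, the blind forecast of 3.0 kcal/mol for the gap by which the hydrogen member would lie below the other, both barriers taken in electronic energy above the separated molecules at ωB97M-V/def2-TZVP//B3LYP-D3(BJ)/def2-SVP in the gas phase, came out 7.2 kcal/mol too large.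

I pin down the effect of the group on C3 in one line: the barrier in electronic energy above the separated molecules at ωB97M-V/def2-TZVP//B3LYP-D3(BJ)/def2-SVP in the gas phase of the methylsulfonyl member lies 4.2 kcal/mol below that of the hydrogen member.

Now the two transition states, one bond at a time. The group stands on C3. The bond to ask about is C3-C8. Bond orders are Wiberg bond orders in the IAO basis and charges are IAO charges, at B3LYP-D3(BJ)/def2-SVP. The two members are about the same in the share of its change in bond order that C3-C8 has made, the charge on C8 and the charge on O5, all at the transition state.

I move to the other end of the diene, where C1 meets O5. The share of its change in bond order that C1-O5 has made at the transition state of the methylsulfonyl member, 43%, is larger than that at the transition state of the hydrogen member, 36%. Within the methylsulfonyl member I compare the two forming bonds: at the transition state of the methylsulfonyl member, C3-C8 and C1-O5 are about equally far along.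

Back to the atom that carries the group. At C3, the charge on C3 at the transition state of the methylsulfonyl member, -0.41 e, is more negative than that at the transition state of the hydrogen member, -0.30 e. C1 shows a charge of -0.10 e on C1 at the transition state of the methylsulfonyl member, beside a charge of -0.12 e on C1 at the transition state of the hydrogen member.

Where on the path do these saddle points stand? The transition state is central in both members.

I turn to where the step ends. Here the reaction energy in electronic energy between the separate, relaxed molecules of the two sides at ωB97M-V/def2-TZVP//B3LYP-D3(BJ)/def2-SVP in the gas phase for the methylsulfonyl member, -31.2 kcal/mol, is lower than that for the hydrogen member, -27.8 kcal/mol.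

One check remains, on the barriers again: the barrier in electronic energy above the separated molecules at B3LYP-D3(BJ)/def2-SVP in the gas phase for the methylsulfonyl member, 11.9 kcal/mol, is lower than that for the hydrogen member, 19.9 kcal/mol.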